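Student: Everyone talks about "the barrier" of this step, but which number is it?

Tutor: Take the bonds to be made and broken in `C/[CH:7]=[CH:2]/[CH-:6][N+:4]#[C:9]c1ccco1>>C[C@@H:7]1[CH:2]=[CH:6][N:4]=[C:9]1c1ccco1`. C9-C7 forms, and it is the one new bond in the drawing. C2-C7 drops to a single bond, C6-C2 rises to a double bond, N4-C9 drops from a triple to a double bond, and no bond breaks. The product holds a five-membered ring. The furan ring stays on C9 and the methyl group on C7. The step drawn here, read from left to right, is a 1,5-electrocyclisation of a C-vinyl nitrile ylide.

Your question has several parts, then. How high is the saddle point above the reactant? Does that height change with the kind of energy we quote? Does it change with the method, on one set of structures? And where does the path end?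

We need a convention for the energies. Unless something else is named, an energy here is an electronic energy at ωB97M-V/def2-TZVP on geometries from B3LYP-D3(BJ)/def2-SVP in the gas phase and a barrier is counted from the minimum at the reactant end of the path. On that convention, the step has a barrier that comes to 8.4 kcal/mol in electronic energy above the minimum at the reactant end of the path at ωB97M-V/def2-TZVP//B3LYP-D3(BJ)/def2-SVP in the gas phase.

Now go through the kinds of energy, one at a time, for the same saddle point and the same minimum. Zero-point energy is the vibrational energy that a molecule keeps even in its lowest quantum state. With that term included, the step has a barrier that comes to 8.2 kcal/mol in electronic energy with zero-point energy above the minimum at the reactant end of the path at ωB97M-V/def2-TZVP//B3LYP-D3(BJ)/def2-SVP in the gas phase. The geometry's own level offers a comparison: at B3LYP-D3(BJ)/def2-SVP in the gas phase, electronic energy with zero-point energy in place of electronic energy moves the barrier, counted from the minimum at the reactant end of the path, by 0.2 kcal/mol: the two values count as about the same.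

Enthalpy is the next kind, and here the calculation arrives at a barrier that comes to 7.5 kcal/mol in enthalpy above the minimum at the reactant end of the path at ωB97M-V/def2-TZVP//B3LYP-D3(BJ)/def2-SVP in the gas phase. Again, for the geometry's own level, at B3LYP-D3(BJ)/def2-SVP in the gas phase, enthalpy in place of electronic energy moves the barrier, counted from the minimum at the reactant end of the path, by 0.9 kcal/mol: the two values count as about the same.

Free energy comes next, in its harmonic form, and the saddle point stands at a barrier that comes to 9.6 kcal/mol in free energy (harmonic, 1 atm) above the minimum at the reactant end of the path at ωB97M-V/def2-TZVP//B3LYP-D3(BJ)/def2-SVP in the gas phase. For the geometry's own level, at B3LYP-D3(BJ)/def2-SVP in the gas phase, free energy (harmonic, 1 atm) in place of electronic energy raises the barrier, counted from the minimum at the reactant end of the path, by 1.2 kcal/mol. With the low modes treated after Grimme, the step shows a barrier that comes to 9.1 kcal/mol in free energy (low modes after Grimme, 1 atm) above the minimum at the reactant end of the path at ωB97M-V/def2-TZVP//B3LYP-D3(BJ)/def2-SVP in the gas phase. The standard state is the last choice of this kind. It brings a barrier that comes to 9.6 kcal/mol in free energy (harmonic, 1 M) above the minimum at the reactant end of the path at ωB97M-V/def2-TZVP//B3LYP-D3(BJ)/def2-SVP in the gas phase for the harmonic form. For the Grimme form it brings a barrier that comes to 9.1 kcal/mol in free energy (low modes after Grimme, 1 M) above the minimum at the reactant end of the path at ωB97M-V/def2-TZVP//B3LYP-D3(BJ)/def2-SVP in the gas phase.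

Now return to electronic energy, keep the structures, and change the method. One set of structures, the saddle point and the minima on both sides as optimised at B3LYP-D3(BJ)/def2-SVP, gives a barrier in electronic energy above the minimum at the reactant end of the path in the gas phase of 11.3 kcal/mol at B3LYP-D3(BJ)/def2-SVP, 9.5 kcal/mol at B3LYP-D3(BJ)/6-31G(d), 11.5 kcal/mol at M06-2X/def2-TZVP, 10.5 kcal/mol at ωB97X-D/def2-TZVP and 8.4 kcal/mol at ωB97M-V/def2-TZVP. Each of these can be set against the geometry's own level. Keeping the functional and swapping the basis set, from B3LYP-D3(BJ)/def2-SVP to B3LYP-D3(BJ)/6-31G(d)//B3LYP-D3(BJ)/def2-SVP the barrier, counted from the minimum at the reactant end of the path, falls by 1.8 kcal/mol; both barriers are in electronic energy in the gas phase. With another functional and another basis set, from B3LYP-D3(BJ)/def2-SVP to M06-2X/def2-TZVP//B3LYP-D3(BJ)/def2-SVP the barrier, counted from the minimum at the reactant end of the path, moves by 0.2 kcal/mol: the two values count as about the same; both barriers are in electronic energy in the gas phase. The third comparison runs the same way: from B3LYP-D3(BJ)/def2-SVP to ωB97X-D/def2-TZVP//B3LYP-D3(BJ)/def2-SVP the barrier, counted from the minimum at the reactant end of the path, moves by 0.8 kcal/mol: the two values count as about the same; both barriers are in electronic energy in the gas phase.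

That leaves the end of the path. The step has a reaction energy of -48.0 kcal/mol in electronic energy between the minima at the two ends of the path at ωB97M-V/def2-TZVP//B3LYP-D3(BJ)/def2-SVP in the gas phase. The calculation finds a reaction energy of -39.4 kcal/mol in electronic energy between the minima at the two ends of the path at B3LYP-D3(BJ)/def2-SVP in the gas phase.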